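Student: How close can somebody come to the barrier and the transition-state geometry of this cycloaddition by looking at the structures alone?

Tutor: Let us start with what the forecaster had in view. It saw the drawn molecules, the bonds that change, the method and the medium. It saw no energy, no optimised geometry and no bond order. The reaction is `[CH2:5]=[N+:8]=[N-:6].CS/[CH:1]=[CH:7]/C>>CS[C@@H:1]1[N:6]=[N:8][CH2:5][C@H:7]1C`, and partner A is `[CH2:5]=[N+:8]=[N-:6]`, which bears C5, N6 and N8, and partner B is `C/[CH:7]=[CH:1]/SC`, which bears C1 and C7. From the drawing anyone can read that C5-C7 forms and N6-C1 forms, so a ring closes. That ring of the product has five members and carries the methylthio group on C1 and a methyl group on C7.

Now the reasoning. The forecaster pictured C5 as the nucleophilic end of partner A. It reasoned that the sulfur group feeds lone-pair density into the alkene, and that this should leave C7 as the carbon that receives C5, but here it mistook the polarity, since such donation makes C7 nucleophilic rather than electrophilic. For that pair of atoms it expected the closer contact at the saddle point. The forecaster thought that the nitrogen end was the weaker partner, and that sulfur would steady positive character at C1. The contact between N6 and C1 should on that reasoning stay wider. The forecaster judged that both contacts would still be long and that the two molecules would be only mildly bent out of their resting shapes. From this it concluded that the transition state should come early. For the height it expected a moderate electronic climb, and it reasoned that bringing two free molecules together would add an entropic charge on top.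

Then the calculation, beginning with geometry. At the saddle point the reacting atoms form a ring of five atoms, and the path runs in one stage. The carbon-carbon contact comes out as a C5-C7 distance of 2.18 Å at the transition state, against a C5-C7 distance of 1.54 Å at the product end of the path. The blind forecast of 2.20 Å for C5-C7 at the transition state is 0.02 Å longer than the calculated value and counts as a hit. On the nitrogen side the optimised structure has an N6-C1 distance of 2.40 Å, to be set beside an N6-C1 distance of 1.49 Å at the product end of the path. For this second contact, the blind forecast of 2.50 Å for N6-C1 at the transition state is 0.10 Å longer than the calculated value and counts as a hit.

How far have the bonds come? A word on definitions: bond orders are Wiberg bond orders in the IAO basis and charges are IAO charges, at B3LYP-D3(BJ)/def2-SVP. By that yardstick C5-C7 has covered 38% of the way to its product bond order at the transition state, and N6-C1 has covered 28% of the way to its product bond order. On average the two forming bonds stand at 33% of their change in bond order. On the position of the saddle point, the blind forecast that the transition state would be early holds: the transition state is early.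

That leaves the height. The convention is this: energies are given in free energy (low modes after Grimme, 1 atm) at ωB97M-V/def2-TZVP//B3LYP-D3(BJ)/def2-SVP in the gas phase, unless something else is named, and a barrier is counted from the separated molecules. For the electronic part, the 19.3 kcal/mol of electronic energy to distort partner A, the 8.1 kcal/mol of electronic energy to distort partner B and the electronic interaction energy of -14.1 kcal/mol between them add up to the barrier of 13.3 kcal/mol in electronic energy above the separated molecules at B3LYP-D3(BJ)/def2-SVP in the gas phase. With the thermal terms included, the calculation arrives at a barrier of 31.2 kcal/mol in free energy (low modes after Grimme, 1 atm) above the separated molecules at ωB97M-V/def2-TZVP//B3LYP-D3(BJ)/def2-SVP in the gas phase. As to the height, the blind forecast of 28.0 kcal/mol for the barrier in free energy (low modes after Grimme, 1 atm) above the separated molecules at ωB97M-V/def2-TZVP//B3LYP-D3(BJ)/def2-SVP in the gas phase lies 3.2 kcal/mol under the calculated value.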